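Which groups sit at the reacting atoms of `FC(F)(F)Oc1ccc[c:7]([N:4]=[N+:9]=[N-:8])[n:5]1>>FC(F)(F)Oc1ccc[c:7]2[n:4][n:9][n:8][n:5]12`? The azide group sits on C7, and C7 is bonded to the ring nitrogen N5. The trifluoromethoxy group sits on the other carbon beside N5. The terminal azide nitrogen N8 is bonded only to N9 in the reactant and is bonded to N5 in the product, so N5-N8 is the bond that forms. The product carries a five-membered ring fused to the six-membered one. As drawn, from left to right, this step is an azide-tetrazole ring closure.

What can be said before any calculation? The forecaster reasoned that N5 would have to attack N8 through its lone pair. It thought the trifluoromethoxy group would pull electron density from N5. The forecaster expected that loss to raise the barrier somewhat. It judged that the group would stay out of the way of the closing ring. For the energy of the step, the forecaster mistakenly reasoned that N5 would carry a positive formal charge in the product, where N5 is in fact a neutral bridgehead nitrogen. It expected the same group to reduce the driving force. The closure should still release energy in the gas phase, the forecaster concluded.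

How high is the climb, then, and what must be fixed before that question has an answer? The starting point and the kind of energy come first: barriers are counted from the reactant at its lowest located minimum; unless something else is named they are given in electronic energy, in the gas phase, at ωB97M-V/def2-TZVP//B3LYP-D3(BJ)/def2-SVP. On that footing the calculation gives a 24.8 kcal/mol barrier in electronic energy above the reactant at its lowest located minimum at ωB97M-V/def2-TZVP//B3LYP-D3(BJ)/def2-SVP in the gas phase. The blind forecast of 19.0 kcal/mol for the barrier in electronic energy above the reactant at its lowest located minimum at ωB97M-V/def2-TZVP//B3LYP-D3(BJ)/def2-SVP in the gas phase was 5.8 kcal/mol too low.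

Is a bare electronic figure enough, though? Zero-point energy is the vibrational energy that a molecule keeps even in its lowest state. With that term included, the climb comes to a 24.2 kcal/mol barrier in electronic energy with zero-point energy above the reactant at its lowest located minimum at ωB97M-V/def2-TZVP//B3LYP-D3(BJ)/def2-SVP in the gas phase. Enthalpy brings a 23.6 kcal/mol barrier in enthalpy above the reactant at its lowest located minimum at ωB97M-V/def2-TZVP//B3LYP-D3(BJ)/def2-SVP in the gas phase. The next kind of energy yields a 24.9 kcal/mol barrier in free energy (harmonic, 1 atm) above the reactant at its lowest located minimum at ωB97M-V/def2-TZVP//B3LYP-D3(BJ)/def2-SVP in the gas phase. On the other standard state the calculation has a 24.9 kcal/mol barrier in free energy (harmonic, 1 M) above the reactant at its lowest located minimum at ωB97M-V/def2-TZVP//B3LYP-D3(BJ)/def2-SVP in the gas phase. Treating the low modes apart yields a 24.8 kcal/mol barrier in free energy (low modes after Grimme, 1 atm) above the reactant at its lowest located minimum at ωB97M-V/def2-TZVP//B3LYP-D3(BJ)/def2-SVP in the gas phase. With both of these choices made, the step shows a 24.8 kcal/mol barrier in free energy (low modes after Grimme, 1 M) above the reactant at its lowest located minimum at ωB97M-V/def2-TZVP//B3LYP-D3(BJ)/def2-SVP in the gas phase.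

How much of this hangs on the method? On the geometries optimised at B3LYP-D3(BJ)/def2-SVP, the saddle point's and those of the minima on both sides, the barrier in electronic energy above the reactant at its lowest located minimum in the gas phase comes to 26.2 kcal/mol at B3LYP-D3(BJ)/def2-SVP, 23.1 kcal/mol at B3LYP/6-31G(d), 26.0 kcal/mol at B3LYP-D3(BJ)/def2-TZVP, 26.4 kcal/mol at ωB97X-D/6-311+G(d,p) and 24.8 kcal/mol at ωB97M-V/def2-TZVP. Here going from B3LYP-D3(BJ)/def2-SVP to B3LYP/6-31G(d)//B3LYP-D3(BJ)/def2-SVP, in electronic energy in the gas phase, lowers the barrier, counted from the reactant at its lowest located minimum, by 3.1 kcal/mol. Likewise, going from B3LYP-D3(BJ)/def2-SVP to B3LYP-D3(BJ)/def2-TZVP//B3LYP-D3(BJ)/def2-SVP, in electronic energy in the gas phase, moves the barrier, counted from the reactant at its lowest located minimum, by 0.1 kcal/mol, which counts as about the same. And going from B3LYP-D3(BJ)/def2-SVP to ωB97X-D/6-311+G(d,p)//B3LYP-D3(BJ)/def2-SVP, in electronic energy in the gas phase, moves the barrier, counted from the reactant at its lowest located minimum, by 0.2 kcal/mol, which counts as about the same.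

What happens once the molecule is surrounded by a continuum? Going from the gas phase to a conductor-like polarizable continuum model of toluene at B3LYP-D3(BJ)/def2-SVP, in electronic energy, moves the barrier, counted from the reactant at its lowest located minimum, by 0.8 kcal/mol, which counts as about the same. Going from the gas phase to the SMD (solvation model based on density) continuum model of toluene at B3LYP-D3(BJ)/def2-SVP, in electronic energy, lowers the barrier, counted from the reactant at its lowest located minimum, by 1.6 kcal/mol. Going from the gas phase to a conductor-like polarizable continuum model of acetonitrile at B3LYP-D3(BJ)/def2-SVP, in electronic energy, lowers the barrier, counted from the reactant at its lowest located minimum, by 1.7 kcal/mol. Going from the gas phase to the SMD (solvation model based on density) continuum model of acetonitrile at B3LYP-D3(BJ)/def2-SVP, in electronic energy, lowers the barrier, counted from the reactant at its lowest located minimum, by 2.6 kcal/mol.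

One question remains: where does the step lead? The closure ends at a reaction energy of 6.9 kcal/mol in electronic energy between the minima at the two ends of the path at ωB97M-V/def2-TZVP//B3LYP-D3(BJ)/def2-SVP in the gas phase. The path also shows a reaction energy of 12.2 kcal/mol in electronic energy between the minima at the two ends of the path at B3LYP-D3(BJ)/def2-SVP in the gas phase. The step has a reaction energy of 5.9 kcal/mol in electronic energy between the separate, relaxed molecules of the two sides at ωB97M-V/def2-TZVP//B3LYP-D3(BJ)/def2-SVP in the gas phase. The blind forecast of -3.0 kcal/mol for the reaction energy in electronic energy between the separate, relaxed molecules of the two sides at ωB97M-V/def2-TZVP//B3LYP-D3(BJ)/def2-SVP in the gas phase was 8.9 kcal/mol too low.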